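The forecaster's first thought went to the step as drawn: `CC(=O)N(C)[C:6]1=[CH:7][C@H:2]2O[C@@H:8]1[CH:5]=[CH:3]2>>CC(=O)N(C)[C:6]#[CH:7].o1[cH:2][cH:3][cH:5][cH:8]1`. I read it atom by atom. C6 and C7 share a double bond inside the bicycle. C6 carries the nitrogen with its methyl and acetyl groups. C7 carries a single hydrogen. An oxygen bridges C2 and C8. C3 and C5 share the other double bond, with C3 joined to C2 and C5 joined to C8. Two bonds break: C2-C7 and C8-C6. C6-C7 becomes the triple bond of the alkyne `C#CN(C)C(C)=O`. The remaining ring leaves as the furan `c1ccoc1`. That settles the atoms.

The step drawn here, read from left to right, is a retro-Diels-Alder loss of an alkyne from a 7-oxanorbornadiene to a furan.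

Now I follow the forecaster. The forecaster reasoned that the reverse addition of furan to this alkyne would be a poor cycloaddition. The forecaster argued that the bridging oxygen would weaken the framework. The forecaster inferred that the forming furan would make the loss of the alkyne easier. The barrier should then sit at the lower end of what such fragmentations demand.

The two breaking bonds come next. The forecaster expected them to stretch unequally. The forecaster reasoned that the nitrogen on C6 could push its lone pair toward that carbon. That push should ease the drift of the C8-C6 electrons toward the furan fragment. C8-C6 should then be the longer partial bond, and C2-C7 should stay shorter. Both should lie past single-bond length and short of separation. The forecaster judged that the transition state should be central.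

I turn to the calculation. I start with the saddle point itself, which has a single imaginary frequency of 493i cm-1. I take the bonds one at a time.

The bicycle starts with C2-C7 at 1.55 Å at the reactant end of the path. Then comes C2-C7 at 2.02 Å at the transition state. The forecast of 2.10 Å for C2-C7 was 0.08 Å too long, which counts as a hit.

Now the other bond. The bicycle starts with C8-C6 at 1.57 Å at the reactant end of the path. Next I reach C8-C6 at 2.38 Å at the transition state. The forecast of 2.28 Å for C8-C6 was 0.10 Å too short, which counts as a hit.

I set the two side by side. C2-C7 at the transition state, 2.02 Å, is shorter than C8-C6, 2.38 Å. I look at the motion as well. Of the stretching of the two breaking bonds in the imaginary mode, C2-C7 makes up 65%.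

Lengths alone leave the look of the transition state open. I need bond orders. The charges are IAO charges and the bond orders are of Wiberg's kind, in the IAO basis, at B3LYP-D3(BJ)/def2-SVP. The two breaking bonds come in with a C2-C7 bond order of 0.45 at the transition state and a C8-C6 bond order of 0.30. The alkyne bond stands with a C6-C7 bond order of 2.28. Around the ring I find a C2-C3 bond order of 1.28, a C5-C8 bond order of 1.36 and a C3-C5 bond order of 1.52.

How far have the bonds come? C2-C7 has covered 53% of the way to its product bond order. C8-C6 has covered 69% of the way to its product bond order. On average the two breaking bonds stand at 61% of their change in bond order. I also note a synchronicity of 0.88 at the transition state. Along the path the bonds change in one stage. The blind forecast that the transition state would be central does not hold: the transition state is late.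

The energy remains. Energies are given in free energy (harmonic, 1 atm) at ωB97M-V/def2-TZVP//B3LYP-D3(BJ)/def2-SVP in the gas phase, unless something else is named, and a barrier is counted from the reactant at its lowest located minimum. I compare the two sides of the step. The balance between them is a -0.2 kcal/mol reaction energy in free energy (harmonic, 1 atm) between the separate, relaxed molecules of the two sides at ωB97M-V/def2-TZVP//B3LYP-D3(BJ)/def2-SVP in the gas phase. One question is left: how high is the climb? The calculation delivers a barrier in free energy (harmonic, 1 atm) above the reactant at its lowest located minimum at ωB97M-V/def2-TZVP//B3LYP-D3(BJ)/def2-SVP in the gas phase that comes to 40.3 kcal/mol. The blind forecast of 31.0 kcal/mol for the barrier in free energy (harmonic, 1 atm) above the reactant at its lowest located minimum at ωB97M-V/def2-TZVP//B3LYP-D3(BJ)/def2-SVP in the gas phase was 9.3 kcal/mol too low.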